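On the page stands `[CH:5]#[N+:1][NH-:3].O=[N+]([O-])c1ccc(C[C:9]#[CH:2])cc1>>O=[N+]([O-])c1ccc(C[c:9]2[nH:3][n:1][cH:5][cH:2]2)cc1`. The forecaster thought that the chain ends C5 and N3 would add across the carbon-carbon triple bond and close a five-membered ring in one transition state.

The step drawn here, read from left to right, is a 1,3-dipolar cycloaddition of a nitrile imine to an alkyne.

What does each molecule bring? Partner A is `[CH:5]#[N+:1][NH-:3]`, which bears N1, N3 and C5, and partner B is `[CH:2]#[C:9]Cc1ccc([N+](=O)[O-])cc1`, which bears C2 and C9. Each partner carries a triple bond as drawn, C5-N1 in one and C2-C9 in the other. N1 bears the positive formal charge and N3 the negative one. C2 carries a hydrogen, while C9 carries the methylene that links it to the benzene ring with the nitro group. Two bonds must form, C5-C2 and N3-C9. Read round the product ring, the atoms run C9, N3, N1, C5, C2.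

Which of the two new bonds should be the shorter at the saddle point? The forecaster reasoned that the carbon end of the dipole should be its more nucleophilic terminus. It thought that C5 should seek the terminal carbon C2 as the more electrophilic end of the alkyne. The forecaster concluded that C5 and C2 would be the better-matched pair. The forecaster expected the carbon-carbon contact to be the shorter one at the transition state, and the nitrogen-carbon contact should be the longer one.

Where on the path should the transition state lie? The forecaster reasoned that the step should be strongly exothermic. It expected an early transition state from that, with both partners close to their isolated geometries.

How high should the barrier be? The forecaster judged the dipole reactive and the terminal alkyne a good partner, and it guessed a figure for the climb from the complex.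

Now the saddle point itself, which carries a single imaginary frequency of 412i cm-1. Its geometry has C5-C2 at 2.28 Å at the transition state. The forecast of 2.20 Å for C5-C2 turned out 0.08 Å too short, which counts as a hit. The other forming bond is N3-C9 at 2.46 Å. The forecast of 2.45 Å for N3-C9 turned out 0.01 Å too short, which counts as a hit. The finished ring has C5-C2 at 1.42 Å at the product end of the path and N3-C9 at 1.36 Å.

What moves at the saddle point? C5-C2 makes up 71% of the stretching of the two forming bonds in the imaginary mode, and N3-C9 makes up 29% of the stretching of the two forming bonds in the imaginary mode.

How far have the bonds come on the way to that ring? The bond orders are of Wiberg's kind, in the IAO basis and the charges are IAO charges, at B3LYP-D3(BJ)/def2-SVP. The new bonds appear as C5-C2 with a bond order of 0.25 at the transition state and N3-C9 with a bond order of 0.18. The bonds of the two molecules stand as N1-N3 with a bond order of 1.50, C5-N1 with a bond order of 2.12 and C2-C9 with a bond order of 2.63. In terms of progress, C5-C2 stands at 19% of its change in bond order, and N3-C9 stands at 14% of its change in bond order. On average the two forming bonds stand at 17% of their change in bond order. The blind forecast that the transition state would be early holds: this is an early transition state.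

What passes between the two molecules at this point? Partner A has given up 0.03 e of charge at the transition state, and partner B has taken up 0.03 e of charge at the transition state. Along the path the bonds change in one stage.

That leaves the energy of the step. Energies are given in electronic energy at ωB97M-V/def2-TZVP//B3LYP-D3(BJ)/def2-SVP in the gas phase and a barrier is counted from the complex of the two partners, unless something else is named. What does it cost to bring the two molecules into this geometry? In the calculation, the 10.6 kcal/mol of electronic energy to distort partner A, the 5.6 kcal/mol of electronic energy to distort partner B and the electronic interaction energy of -12.1 kcal/mol between them add up to the barrier of 4.1 kcal/mol in electronic energy above the separated molecules at B3LYP-D3(BJ)/def2-SVP in the gas phase. Of the two distortions, the electronic distortion energy of partner B at B3LYP-D3(BJ)/def2-SVP in the gas phase, 5.6 kcal/mol, is smaller than that of partner A, 10.6 kcal/mol.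

The path as a whole carries a -107.0 kcal/mol reaction energy at ωB97M-V/def2-TZVP//B3LYP-D3(BJ)/def2-SVP in the gas phase, in electronic energy, between the minima at the two ends of the path. For the climb itself, the calculation arrives at a barrier of 12.2 kcal/mol at ωB97M-V/def2-TZVP//B3LYP-D3(BJ)/def2-SVP in the gas phase, in electronic energy, above the complex of the two partners. The blind forecast of 11.0 kcal/mol for the barrier in electronic energy above the complex of the two partners at ωB97M-V/def2-TZVP//B3LYP-D3(BJ)/def2-SVP in the gas phase turned out 1.2 kcal/mol too low, which counts as a hit.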